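Student: How close can someone come to this transition state from the drawn structures alone, and where does such a forecast land against the calculation?

Let us begin with what the forecaster had in hand. It saw the two drawn molecules, the product, the bonds that change, the method and the question. It saw no energy, no length and no bond order. The reaction is `COC(=O)[C:8](C#N)=[N+:6]=[N-:5].COC(=O)[CH:2]=[CH2:7]>>COC(=O)[C@@:8]1(C#N)[N:6]=[N:5][CH2:7][C@@H:2]1C(=O)OC`, and partner A is `COC(=O)[C:8](C#N)=[N+:6]=[N-:5]`, which bears N5, N6 and C8, and partner B is `[CH2:7]=[CH:2]C(=O)OC`, which bears C2 and C7. In the drawing C8 carries an ester group and a cyano group, and N5 is the end nitrogen with the formal negative charge. In partner B the ester group stands on C2, and C7 is the methylene end. C8-C2 forms and N5-C7 forms, so a five-membered ring closes in the product.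

Now the reasoning. The forecaster reasoned that C8 should be a poor nucleophile, since it bears both the ester group and the cyano group. It mistakenly thought that the negative charge of the diazo unit would rest largely on N5, when in fact that charge lies mainly on C8 and its ester and cyano groups. On the alkene the forecaster judged that C7 would be the electrophilic site. The forecaster concluded that N5 would attack C7 and that C2 would then swing toward C8. From this one would expect the contact N5-C7 to be the shorter of the two at the saddle point. The forecaster also thought that the groups gathered around C8 and C2 would keep C8-C2 long. For the barrier, the forecaster argued that both partners are poor in electrons and that their orbitals would pair badly. It reasoned further that this way of joining the two molecules would be the more difficult one, so the climb was expected to exceed that of a simpler diazo ester with the same alkene. For the place of the saddle point, the forecaster pictured forming bonds roughly midway between a mere contact and their final lengths, and it guessed a central transition state.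

Next, the geometry of the optimised saddle point, where the reacting atoms form a ring of five atoms. The carbon-carbon contact comes out as C8-C2 at 2.28 Å at the transition state, on its way to C8-C2 at 1.55 Å at the product end of the path. The blind forecast of 2.55 Å for C8-C2 at the transition state came out 0.27 Å too long. The calculation finds N5-C7 at 1.99 Å, against N5-C7 at 1.47 Å at the product end of the path. For this nitrogen-carbon contact, the blind forecast of 2.10 Å for N5-C7 at the transition state came out 0.11 Å too long, which counts as a hit.

How high is the climb? A word on convention is needed here: barriers are counted from the complex of the two partners; unless something else is named they are given in electronic energy, in the gas phase, at ωB97M-V/def2-TZVP//B3LYP-D3(BJ)/def2-SVP. The partners pay for their change of shape, and the electronic distortion energy of partner A at B3LYP-D3(BJ)/def2-SVP in the gas phase, 26.9 kcal/mol, is larger than that of partner B, 8.7 kcal/mol. Set against these costs stands an electronic interaction energy of -22.7 kcal/mol between the two distorted partners at the transition state at B3LYP-D3(BJ)/def2-SVP in the gas phase. The saddle point then sits at a barrier of 26.1 kcal/mol in electronic energy above the complex of the two partners at ωB97M-V/def2-TZVP//B3LYP-D3(BJ)/def2-SVP in the gas phase. The blind forecast of 21.0 kcal/mol for the barrier in electronic energy above the complex of the two partners at ωB97M-V/def2-TZVP//B3LYP-D3(BJ)/def2-SVP in the gas phase came out 5.1 kcal/mol too low. Beyond the saddle point the ring closes with a -19.6 kcal/mol reaction energy in electronic energy between the minima at the two ends of the path at ωB97M-V/def2-TZVP//B3LYP-D3(BJ)/def2-SVP in the gas phase.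

How far have the bonds come at the top? For this, bond orders are Wiberg bond orders in the IAO basis and charges are IAO charges, at B3LYP-D3(BJ)/def2-SVP. In these terms C8-C2 stands at 34% of its change in bond order at the transition state, and N5-C7 stands at 47% of its change in bond order. Along the whole route the path runs in one stage, and the two forming bonds have made 40% of their change in bond order on average at the transition state. As to where the saddle point lies along the route, the blind forecast that the transition state would be central holds: the saddle point is central.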